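`O=[S:1]1(=O)[CH2:5][CH:8]=[CH:4][C:7](c2ccc(C(F)(F)F)cc2)=[CH:2][CH2:3]1`

The bonds to be made and broken, C5-S1 and C3-S1 among them, are read from this reaction: `O=[S:1]1(=O)[CH2:5][CH:8]=[CH:4][C:7](c2ccc(C(F)(F)F)cc2)=[CH:2][CH2:3]1>>O=[S:1]=O.FC(F)(F)c1ccc(/[C:7](=[CH:4]/[CH:8]=[CH2:5])[CH:2]=[CH2:3])cc1`

The step drawn here, read from left to right, is a cheletropic loss of sulfur dioxide from a 2,7-dihydrothiepine 1,1-dioxide to a hexa-1,3,5-triene whose middle double bond is cis along the chain.

What stands on the left? One molecule, `O=[S:1]1(=O)[CH2:5][CH:8]=[CH:4][C:7](c2ccc(C(F)(F)F)cc2)=[CH:2][CH2:3]1`, a seven-membered ring in which S1 lies between the methylene carbons C5 and C3. S1 also bears two oxygens, each drawn with a double bond. The ring's drawn double bonds are C8-C4 and C7-C2.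

What stands on the right? Two molecules. One is `O=[S:1]=O`, sulfur dioxide, made up of S1 and its two oxygens. The other is `[CH2:5]=[CH:8]/[CH:4]=[C:7](\[CH:2]=[CH2:3])c1ccc(C(F)(F)F)cc1`, an open chain of six carbons running C5, C8, C4, C7, C2, C3.

Which bonds are gone? C5-S1 and C3-S1 break, and S1 leaves the carbon skeleton. Which bonds are new? No pair of atoms unbonded on the left is bonded on the right.

What happens between the carbons? C5-C8, C4-C7 and C2-C3 each rise to a double bond, while C8-C4 and C7-C2 each drop to a single bond.

What sits at these carbons? C5 and C3 each carry two hydrogens on the left and are methylene ends of the chain on the right. C8, C4 and C2 each carry one hydrogen. C7 carries a phenyl ring, and that ring has a trifluoromethyl group in the para position.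

The level is B3LYP-D3(BJ)/def2-SVP in the gas phase, for geometries and harmonic frequencies too; the two reaction energies told here are taken between the separate, relaxed molecules of the two sides, as the product side's energy less the reactant side's; in this class one molecule becomes two; 298.15 K, every species an ideal gas at 1 atm.

A correction of -18.3 kcal/mol leads from this step's reaction energy of 13.2 kcal/mol in electronic energy to -5.1 kcal/mol in free energy.

By itself the entropy term is -15.5 kcal/mol: each of the two products has translation and rotation of its own, where the one reactant had a single share; the rest of the correction, -2.8 kcal/mol, is zero-point energy and thermal enthalpy.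

Across all classes, over 8,144 computed steps in which one molecule becomes two (none larger than 24 non-hydrogen atoms), -15.1 kcal/mol is the median correction, and from -17.1 kcal/mol to -13.3 kcal/mol lie four in five; without a class to go by, the estimate is the electronic reaction energy less 15.1 kcal/mol, give or take 2.0 kcal/mol. The margin is too narrow for some kinds of splitting, though, which take off about 18 kcal/mol.

Within the class, over 137 counted steps, the correction has its median at -18.0 kcal/mol; -18.7 kcal/mol to -17.6 kcal/mol holds four of five; the step told here stands inside that range.

To estimate the reaction energy in free energy of a further step of this class, take 18.0 kcal/mol off its electronic reaction energy and allow 0.7 kcal/mol, that range's farthest reach from its median; a margin here is on the correction alone, not on the reaction energy's own accuracy.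

Worked on this step, the rule by the count of molecules gives -1.9 kcal/mol; computed: -5.1 kcal/mol; 3.2 kcal/mol apart, outside the count's margin of 2.0 kcal/mol.

With the class known, 13.2 kcal/mol less 18.0 kcal/mol comes to -4.8 kcal/mol, which leaves 0.3 kcal/mol to the computed -5.1 kcal/mol, inside the class's margin of 0.7 kcal/mol; the nearer estimate is the class's. With the geometries unchanged, a better level, ωB97M-V/def2-TZVP, gives this step an electronic reaction energy of +21.2 kcal/mol. In free energy that makes +2.9 kcal/mol, which is uphill, not downhill.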